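The ring of atoms in which the bonds change can be read from the reaction as drawn, `C[C:8](C)=[N+:3](C(F)F)[B-:5](F)(F)[CH2:1][CH:2]=[CH2:7]>>C[C:8](C)([CH2:7][CH:2]=[CH2:1])[N:3](C(F)F)[B:5](F)F`: at the saddle point the reacting atoms B5, C1, C2, C7, C8 and N3 form a ring of six, in a boat.

The step drawn here, read from left to right, is a transfer of the allyl group from boron to the imine carbon within the adduct of an allylborane with an imine, over a ring of six, giving an aminoborane.

What sits at these atoms in the reactant? B5 has a formal negative charge and bears two fluorines and the allyl chain, through its methylene end C1. N3 has a formal positive charge, is bonded to B5, bears a difluoromethyl group and is doubly bonded to C8. C8 bears two methyl groups. In the allyl chain, the inner carbon C2 is singly bonded to C1 and doubly bonded to the terminal carbon C7.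

Which bonds change? C1-B5 breaks. C7-C8 forms. C2-C7 drops to a single bond, C2-C1 rises to a double bond, and N3-C8 drops to a single bond.

What is new in the product? C8 is now a saturated carbon bonded to N3, to its two methyl groups and to C7 of the allyl chain, whose free end is the methylene carbon C1. The formal charges are gone: N3 is a neutral nitrogen, and B5 bears only its two fluorines and N3.

Both barriers count from the reactant at its lowest located minimum, at B3LYP-D3(BJ)/def2-SVP, with geometries and harmonic frequencies of that level, as an ideal gas at 298.15 K and 1 atm; in this class one molecule passes through the saddle point.

From electronic to Gibbs free energy a barrier adds three changes: zero-point energy, thermal enthalpy, and entropy times minus the temperature.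

This step shows 13.5 kcal/mol as electronic barrier and 16.7 kcal/mol in free energy, hence a correction of +3.2 kcal/mol.

Four in five corrections among 192 counted steps of this class fall between +1.0 kcal/mol and +2.4 kcal/mol; the median is +1.6 kcal/mol; the step told here lies over that range.

Adding 1.6 kcal/mol to the electronic barrier of each of these steps gave the one in free energy to within 0.8 kcal/mol in at least four cases in five: the margin to keep.

Tried on this step: 13.5 kcal/mol and 1.6 kcal/mol add up to 15.1 kcal/mol; the calculation gives 16.7 kcal/mol: 1.6 kcal/mol off, outside the margin.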